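I start with the drawing. The cyclopropyl member is `F[C:6]1=[C:10](C2CC2)[O:9][C:5](=[O:8])[C:1]1=[O:4]` and the 4-fluorophenyl member is `Fc1ccc([C:10]2=[C:6](F)[C:1](=[O:4])[C:5](=[O:8])[O:9]2)cc1`. Each is a five-membered ring. I walk round it: C1, C5, O9, C10, C6, then back to C1. C1 carries the carbonyl oxygen O4. C5 carries the carbonyl oxygen O8 and stands between C1 and O9. C6 carries fluorine. C10 carries the group that differs, cyclopropyl in one member and 4-fluorophenyl in the other. Everything else is identical.

Now the step, drawn for the cyclopropyl member: `F[C:6]1=[C:10](C2CC2)[O:9][C:5](=[O:8])[C:1]1=[O:4]>>[O+:8]#[C-:5].F[C:6]([C:10](C1CC1)=[O:9])=[C:1]=[O:4]`. For the other member it reads `Fc1ccc([C:10]2=[C:6](F)[C:1](=[O:4])[C:5](=[O:8])[O:9]2)cc1>>[O+:8]#[C-:5].Fc1ccc([C:10](=[O:9])[C:6](F)=[C:1]=[O:4])cc1`. O9-C5 breaks. C5-C1 breaks. C5 departs with O8 as carbon monoxide, and C5-O8 rises to a triple bond. An open chain stays behind. In it O9-C10 rises to a double bond, C1-C6 rises to a double bond, and C6-C10 drops to a single bond.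

Where does the change sit? C10 is bonded to O9, one end of a breaking bond. C10 is bonded to neither C5 nor C1. The group therefore stands next to a reacting atom and on neither breaking bond.

That leaves me three questions. How high is the barrier in each member? What do the two breaking bonds look like at each saddle point? Where does each step end?

I take the energies now. Here the level is ωB97M-V/def2-TZVP//B3LYP-D3(BJ)/def2-SVP in the gas phase, energies are told in electronic energy and a barrier is measured from the reactant at its lowest located minimum, save where something else is named. In the calculation, going from the 4-fluorophenyl member to the cyclopropyl member lowers the barrier in electronic energy above the reactant at its lowest located minimum at ωB97M-V/def2-TZVP//B3LYP-D3(BJ)/def2-SVP in the gas phase by 3.3 kcal/mol, from 33.2 kcal/mol to 29.9 kcal/mol.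

On to the saddle points. The bond orders are of Wiberg's kind, in the IAO basis and the charges are IAO charges, at B3LYP-D3(BJ)/def2-SVP. I ask about O9-C5 next, the breaking bond beside the group. Then I ask about C5-C1. How far has each come in each member, how evenly do they go, and what charges sit on O9, C5 and C1? The computed structures answer together: the two members are about the same in the mean share of their change in bond order that the two breaking bonds have made, the charge on O9, the charge on C5, the charge on C1 and the synchronicity, all at the transition state. As for the place on the path, the transition state is late in both members.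

Now the end of the step, with carbon monoxide and the open chain apart. Here the reaction energy in electronic energy between the separate, relaxed molecules of the two sides at ωB97M-V/def2-TZVP//B3LYP-D3(BJ)/def2-SVP in the gas phase for the 4-fluorophenyl member, 23.2 kcal/mol, is higher than that for the cyclopropyl member, 20.8 kcal/mol.

I end on the barriers at the geometry's own level, where the barrier in electronic energy above the reactant at its lowest located minimum at B3LYP-D3(BJ)/def2-SVP in the gas phase for the 4-fluorophenyl member, 35.9 kcal/mol, is higher than that for the cyclopropyl member, 31.1 kcal/mol.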